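`O=[N+]([O-])c1ccc([C:2]#[N+:5][CH2-:3])cc1.FC(F)(F)[C:6]#[CH:9]`

For five dipoles that differ only in the group on C2, how high is the barrier to addition onto the alkyne `[CH:9]#[C:6]C(F)(F)F`, and which other quantities change from member to member with it?

The group that varies stands directly on C2, a reacting atom of each nitrile ylide. N5 lies next to C2 and bears the formal positive charge, and C3 at the other end is a methylene carbon with the formal negative charge. In the alkyne, C6 bears the trifluoromethyl group and C9 bears a hydrogen. Two bonds form in every member, C2-C6 and C3-C9, and both C6-C9 and C2-N5 are drawn as double bonds in the product. The drawn product holds a five-membered ring of C2, C6, C9, C3 and N5, as in `O=[N+]([O-])c1ccc([C:2]#[N+:5][CH2-:3])cc1.FC(F)(F)[C:6]#[CH:9]>>O=[N+]([O-])c1ccc([C:2]2=[N:5][CH2:3][CH:9]=[C:6]2C(F)(F)F)cc1`.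

The five dipoles are 4-nitrophenyl `[CH2-:3][N+:5]#[C:2]c1ccc([N+](=O)[O-])cc1`, tert-butyl `[CH2-:3][N+:5]#[C:2]C(C)(C)C`, 4-fluorophenyl `[CH2-:3][N+:5]#[C:2]c1ccc(F)cc1`, phenyl `[CH2-:3][N+:5]#[C:2]c1ccccc1` and ethyl `[CH2-:3][N+:5]#[C:2]CC`. The 4-nitrophenyl, 4-fluorophenyl and phenyl members join C2 to a carbon of a benzene ring, and the first two of these carry the nitro group or the fluorine in the para position. The tert-butyl and ethyl members join C2 to a saturated carbon, which bears three methyl groups in tert-butyl and one in ethyl.

Before any calculation, the forecaster reasoned that the alkyne would be the electron-poor partner. The forecaster argued that a better electron donor in the dipole would lower the barrier, and that anything withdrawing charge from the dipole would raise it. An alkyl group on C2 should leave the dipole unconjugated and strongly nucleophilic, and ethyl was expected to give the lowest barrier. The tert-butyl group would have to approach C6, the substituted carbon, and should pay a small penalty relative to ethyl while staying below the aryl members. An aryl group should spread the charge of the dipole into its ring and blunt its donor strength, which should place phenyl above both alkyl members. The para fluorine should withdraw mildly and nudge the barrier slightly above phenyl. The nitro group should withdraw strongly and give the highest barrier by a clear margin.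

The level is ωB97M-V/def2-TZVP//B3LYP-D3(BJ)/def2-SVP in the gas phase and the energies are given in electronic energy, unless something else is named; a barrier is counted from the complex of the two partners. On the height of the barriers, the blind forecast that the barriers would rise in the order the ethyl member, the tert-butyl member, the phenyl member, the 4-fluorophenyl member and the 4-nitrophenyl member holds as far as the calculation tells them apart: in rising order of the barrier in electronic energy above the complex of the two partners at ωB97M-V/def2-TZVP//B3LYP-D3(BJ)/def2-SVP in the gas phase: the ethyl member, 2.6 kcal/mol; the tert-butyl member, 3.9 kcal/mol, and the 4-nitrophenyl member, 4.3 kcal/mol, and the phenyl member, 4.4 kcal/mol, and the 4-fluorophenyl member, 4.5 kcal/mol, about the same. The five members span a range of 1.9 kcal/mol between the lowest and the highest value of the barrier in electronic energy above the complex of the two partners at ωB97M-V/def2-TZVP//B3LYP-D3(BJ)/def2-SVP in the gas phase in the series.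

Does the reaction energy change from member to member along with the barrier? In rising order of the reaction energy in electronic energy between the minima at the two ends of the path at ωB97M-V/def2-TZVP//B3LYP-D3(BJ)/def2-SVP in the gas phase: the ethyl member, -102.0 kcal/mol; the 4-nitrophenyl member, -99.2 kcal/mol; the phenyl member, -98.1 kcal/mol, and the 4-fluorophenyl member, -97.9 kcal/mol, and the tert-butyl member, -97.7 kcal/mol, about the same.

The next quantity is a distance at the saddle point, the gap between the methylene end of the dipole and the terminal carbon of the alkyne. In rising order of the length of C3-C9 at the transition state: the phenyl member, 2.52 Å, and the 4-fluorophenyl member, 2.53 Å, and the 4-nitrophenyl member, 2.54 Å, and the tert-butyl member, 2.54 Å, about the same; the ethyl member, 2.69 Å.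

Now the bonds themselves. By bond order is meant the Wiberg bond order in the IAO basis, by charge the IAO charge, at B3LYP-D3(BJ)/def2-SVP. The transition state is early in all five members. For the two new bonds, C2-C6 stands at 16% of its change in bond order at the transition state of the 4-nitrophenyl member, and C3-C9 stands at 17% of its change in bond order. C3-C9 and C2-C6 are about equally far along at the transition state of the 4-nitrophenyl member. Turning to the tert-butyl member, C2-C6 stands at 14% of its change in bond order at the transition state of the tert-butyl member, and C3-C9 stands at 16% of its change in bond order. C2-C6 stands at 15% of its change in bond order at the transition state of the 4-fluorophenyl member, while C3-C9 stands at 17% of its change in bond order. C2-C6 stands at 15% of its change in bond order at the transition state of the phenyl member, and C3-C9 stands at 16% of its change in bond order. With the ethyl group on C2, C2-C6 stands at 13% of its change in bond order at the transition state of the ethyl member, and C3-C9 stands at 13% of its change in bond order. At the transition state of the ethyl member, C3-C9 and C2-C6 are about equally far along.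

One more quantity can be read member by member, the charge on the methylene carbon at the saddle point. The optimised structures have C3 with a charge of -0.23 e at the transition state of the 4-nitrophenyl member, C3 with a charge of -0.26 e at the transition state of the tert-butyl member and C3 with a charge of -0.24 e at the transition state of the 4-fluorophenyl member. The remaining two members have C3 with a charge of -0.24 e at the transition state of the phenyl member and C3 with a charge of -0.27 e at the transition state of the ethyl member.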